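Question: follow the rearrangement of `[CH2:2]=[CH:9][C@@H:7]([O:8][C:1]#[N:5])c1ccco1` to `O=C=NC/C=C/c1ccco1` along its computed path and state where the transition state lies, how high the barrier is, and in which order the bonds change.

Two bonds carry the rearrangement: N5-C2 forms and O8-C7 breaks. With labels on the reacting atoms the reaction is `c1coc([C@@H:7]([CH:9]=[CH2:2])[O:8][C:1]#[N:5])c1>>c1coc(/[CH:7]=[CH:9]/[CH2:2][N:5]=[C:1]=[O:8])c1`. In the reactant, C7 carries the furan ring, the vinyl group C9-C2 and the oxygen O8, and O8 is joined to the carbon C1 of the cyanate group, which ends in the nitrogen N5. In the product, N5 is attached to the methylene carbon C2, and O8 has become the terminal oxygen of an isocyanate group. The other four bonds of the chain shift accordingly. C1-O8 rises to a double bond. C7-C9 rises to a double bond. C9-C2 drops to a single bond. The triple bond between N5 and C1 becomes a double bond. The atoms C7, O8, C1, N5, C2 and C9 are linked in a chain in the reactant, so closing the contact between its two ends gives a ring, and at the transition state the reacting atoms form a ring of six atoms.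

Three things are open. Where on the path does the transition state lie? How high is the barrier? Do the two bonds change together or one after the other?

Two conventions are needed for the numbers: by bond order is meant the Wiberg bond order in the IAO basis, by charge the IAO charge; and the level is B3LYP-D3(BJ)/def2-SVP in the gas phase and the energies are given in electronic energy, unless something else is named; a barrier is counted from the minimum at the reactant end of the path.

The walk starts at the reactant end, where the things to look at are the distance between the chain ends N5 and C2 and the state of the bond from C7 to its oxygen. In the calculation, 1% into the stretch of the path in which the bonds change, the electronic energy at B3LYP-D3(BJ)/def2-SVP in the gas phase stands at 3.2 kcal/mol above the minimum at the reactant end of the path; N5-C2 is 3.02 Å long (bond order 0.01), O8-C7 is 1.59 Å long (0.72).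

Next comes the question of the position of the top of the path. According to the computed path, the transition state lies at 23% of the stretch of the path in which the bonds change. The climb to it comes out as a barrier of 6.5 kcal/mol in electronic energy above the minimum at the reactant end of the path at B3LYP-D3(BJ)/def2-SVP in the gas phase. A single-point energy on the same geometries yields a barrier of 12.7 kcal/mol in electronic energy above the minimum at the reactant end of the path at ωB97M-V/def2-TZVP//B3LYP-D3(BJ)/def2-SVP in the gas phase.

Beyond the top, what remains to look at is the same pair of distances near the product end, with the energy that belongs to them. There, 97% into the stretch of the path in which the bonds change, the electronic energy at B3LYP-D3(BJ)/def2-SVP in the gas phase stands at 21.8 kcal/mol below the minimum at the reactant end of the path; N5-C2 is 1.53 Å long (bond order 0.88), O8-C7 is 2.71 Å long (0.01).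

The last question concerns the sequence of the two events. As for the sequence, along the path O8-C7 changes before N5-C2.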